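`CO[C:3]1=[CH:6][CH:4]=[CH:1]C1.O=C[C:7](Br)=[CH2:5]`

What happens to the barrier of this cycloaddition when the group on C3 changes?

Good question, and we start at that one position. C3 is a ring carbon of the diene, and it carries a methoxy, a methyl, an ethyl or a chloro group in the four members. Here is the methoxy member in full: `CO[C:3]1=[CH:6][CH:4]=[CH:1]C1.O=C[C:7](Br)=[CH2:5]>>CO[C@:3]12C[C@H:1]([CH:4]=[CH:6]1)[CH2:5][C@@:7]2(Br)C=O`. Its two molecules are `COC1=CC=CC1` and `C=C(Br)C=O`. The second of these takes part in every member, and the methyl, ethyl and chloro members bring `CC1=CC=CC1`, `CCC1=CC=CC1` and `ClC1=CC=CC1` in place of the first.

Now look at what all four share. C3, C6, C4 and C1 are the four diene carbons of a five-membered ring, with a ring methylene joining C1 and C3. C7 and C5 are the two carbons of the double bond in the partner, and C7 bears the bromine and the aldehyde group. Two bonds form, C3-C7 and C1-C5, and the reacting atoms form a ring of six atoms. C3-C6, C4-C1 and C7-C5 each drop to a single bond, and C6-C4 rises to a double bond.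

Where does the difference sit? The varied group stands directly on a reacting atom: C3, the diene end that meets C7. Two groups reach C3 through a carbon atom, methyl and ethyl. The other two reach it through a different element, oxygen in methoxy and chlorine in chloro.

What are the barriers, then? What follows is electronic energy at ωB97M-V/def2-TZVP on geometries from B3LYP-D3(BJ)/def2-SVP in the gas phase wherever nothing else is named, with each barrier counted from the separated molecules. Each member's transition state is the exo one; the endo paths are not compared here. In rising order of the barrier in electronic energy above the separated molecules at ωB97M-V/def2-TZVP//B3LYP-D3(BJ)/def2-SVP in the gas phase: the methoxy member, 7.8 kcal/mol; the methyl member, 9.0 kcal/mol, and the ethyl member, 9.1 kcal/mol, about the same; the chloro member, 11.3 kcal/mol. Between them lies a range of 3.5 kcal/mol between the lowest and the highest value of the barrier in electronic energy above the separated molecules at ωB97M-V/def2-TZVP//B3LYP-D3(BJ)/def2-SVP in the gas phase in the series.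

Does the reaction energy tell us anything? Look at the whole step, from the two molecules to the product. In rising order of the reaction energy in electronic energy between the separate, relaxed molecules of the two sides at ωB97M-V/def2-TZVP//B3LYP-D3(BJ)/def2-SVP in the gas phase: the chloro member, -31.8 kcal/mol, and the methyl member, -31.6 kcal/mol, and the ethyl member, -31.5 kcal/mol, about the same; the methoxy member, -28.9 kcal/mol.

Next, what does the transition state look like? By bond order is meant the Wiberg bond order in the IAO basis, by charge the IAO charge, at B3LYP-D3(BJ)/def2-SVP. The transition state is early in all four members. How much of the two new bonds is in place there? The two forming bonds have made 29% of their change in bond order on average at the transition state of the methoxy member, and the two forming bonds have made 32% of their change in bond order on average at the transition state of the chloro member.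

Which of the two bonds has come further? At the transition state of the methoxy member, C1-C5 is further along than C3-C7, and at the transition state of the chloro member, C1-C5 is further along than C3-C7. Among the members with carbon on C3, at the transition state of the methyl member, C1-C5 is further along than C3-C7, and C1-C5 is further along than C3-C7 at the transition state of the ethyl member. How evenly do the bonds change? In rising order of the synchronicity at the transition state: the methoxy member, 0.35; the methyl member, 0.41, and the ethyl member, 0.43, and the chloro member, 0.44, about the same.

Now to the atom that carries the group: what charge does C3 hold at the transition state? In rising order of the charge on C3 at the transition state: the chloro member, 0.00 e; the ethyl member, 0.06 e, and the methyl member, 0.07 e, about the same; the methoxy member, 0.25 e. Does the charge on C3 at the transition state go along with the barrier here? Among the four members, in every pair that differs in both, the lower barrier in electronic energy above the separated molecules at ωB97M-V/def2-TZVP//B3LYP-D3(BJ)/def2-SVP in the gas phase goes with the more positive charge on C3 at the transition state.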